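The structures come first: `[NH+:2]1([C@@](OCC(F)(F)F)(c2c(O)c(C)c3c(c2O)C(O[C@H](C)[C@H]3C)=O)[O-:9])CCCC1.[O:6]=[c:5]1cccc[nH:3]1>>FC(F)(F)CO[C@]([OH:9])([N:2]1CCCC1)c1c(c2c([C@@H]([C@@H](C)OC2=O)C)c(c1O)C)O.[OH:6][c:5]1cccc[n:3]1`. The forecaster thought of the substrate as a charge-separated species that would be poorly stabilised in the gas phase. The drawing shows a proton relay via 2-pyridone which converts a zwitterionic tetrahedral adduct into the neutral one. In the substrate, one carbon bears O9, N2 and a trifluoroethoxy group. N2 carries H2 and a formal positive charge, and O9 carries a formal negative charge. In the pyridone, H3 sits on N3, and O6 is double-bonded to C5. Two bonds form, O9-H3 and H2-O6, and two break, N2-H2 and N3-H3.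

The forecaster reasoned that the neighbouring phenol groups should give only partial help to the charge pair. It expected neutralising that pair to release much energy. The forecaster reasoned that the trifluoroethoxy group should reduce the basicity of O9 somewhat. The oxyanion should remain a strong base and should pull firmly on the pyridone hydrogen. O6 was thought to be a good acceptor for the ammonium proton. The forecaster pictured the two motions pushing and pulling electrons through the amide unit. The cyclic array around the two protons should have comfortable angles. The barrier should then be mostly the cost of compressing the two heavy-atom contacts. For the transition state, the forecaster expected both protons to be in flight and neither transfer to be complete. It reasoned that N3-H3 should be the more advanced bond, because the oxyanion should be the strongest base present. N2-H2 should be slightly less advanced, since the ammonium proton should leave in response to charge building on the pyridone oxygen.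

The structures and energies come from a neural network potential, OrbMol v2. Energies are gas-phase electronic energy, counted from the path's first minimum; at the start of the path the molecules form a single complex. GFN2-xTB supplied the bond orders, of Wiberg's kind. The energy balance of the step is a 3.1 kcal/mol reaction energy, between the two end minima, where the products stay together as one complex. At this level the step is uphill between those minima, so the forecast of a large energy release did not hold. For the climb itself, the calculation shows a 7.3 kcal/mol barrier. The blind forecast of 3.5 kcal/mol for the barrier lay 3.8 kcal/mol too low. The barrier counts from a single arrangement and conformer of the partners, and a lower one is not ruled out.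

The bonds that form come next, with O9-H3 at 1.00 Å at the path's product end and H2-O6 at 1.00 Å at the end of the path. H2-O6 in the transition structure, 1.33 Å, is longer than O9-H3, 1.07 Å. Their electron sharing appears in an O9-H3 bond order of 0.64 at the transition state and an H2-O6 bond order of 0.32. The two bonds that break show an N2-H2 bond order of 0.56 and an N3-H3 bond order of 0.22. The bond joining C5 to O6 carries an O6-C5 bond order of 1.31. The lengths of the breaking bonds remain, with an N2-H2 length of 1.04 Å in the path's first minimum and N3-H3 at 1.04 Å at the path's start. On the substrate side, the computed structure has an N2-H2 separation of 1.18 Å in the transition state. The forecast of 1.18 Å for N2-H2 proved right to the printed digit. On the pyridone side stands N3-H3 at 1.50 Å at the saddle point. The guess of 1.25 Å for N3-H3 turned out 0.25 Å too short. The potential approximates ωB97M-V in def2-TZVPD. A fit to DFT on like steps lowered the energy of the saddle point by three tenths of a kcal/mol. Zero-point energy is not part of the electronic energies, and a hydrogen moves in this step. The drawing leaves out a hydrogen bond from a hydroxyl hydrogen of the substrate to O9, present at all three points.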